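What happens to the bonds in `C[C@@H:2]1[O:6][CH:8]=[C:9]1C(=O)C(F)(F)F>>C/[CH:2]=[C:9](\C(=O)C(F)(F)F)[CH:8]=[O:6]`, and how high is the barrier of this step?

On the left, C2 bears a methyl group and one hydrogen and is the one stereocentre of the molecule. C8 bears one hydrogen. C9 bears an acyl group: a ketone carbonyl whose carbon also carries a trifluoromethyl group. O6 has two ring bonds, one to C2 and one to C8. As drawn, from left to right, this step is a four-electron ring opening of a 2H-oxete.

The ring of the reactant has four atoms, C2, O6, C8 and C9, and it holds one double bond, C8-C9, with the ketone carbonyl attached directly at its C9 end. C2 is the saturated ring carbon, and the ring bond C2-C9 joins it to the alkene carbon that bears the acyl group. O6 thus stands between a saturated carbon and an alkene carbon.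

The ring opens at one place: O6-C2 breaks. Three other bonds change their order as drawn: O6-C8 rises to a double bond, C2-C9 rises to a double bond, and C8-C9 drops to a single bond. The methyl group, the ketone carbonyl and the trifluoromethyl group keep their bonds as drawn, and no atom is added or lost, so reactant and product are isomers.

The product is an open chain. C8 is now an aldehyde carbon, and C9 bears both the aldehyde and the ketone carbonyl. The new double bond C2-C9 is drawn with the methyl group on C2 on the same side as the ketone carbonyl on C9, and the stereocentre at C2 is gone.

Electronic energies in the gas phase, barriers from the reactant at its lowest located minimum; both levels on geometries from B3LYP-D3(BJ)/def2-SVP. At B3LYP/def2-SVP this step's barrier is 20.2 kcal/mol, at B3LYP-D3(BJ)/def2-SVP 19.3 kcal/mol: a move by -0.9 kcal/mol. Eight of ten of the 206 steps of its class computed alike show a move between -0.9 kcal/mol and 0.0 kcal/mol, with a median of -0.5 kcal/mol: this step lies at the lower edge of that span. Between B3LYP/def2-SVP and B3LYP-D3(BJ)/def2-SVP the class's median move is small, -0.5 kcal/mol: on a next step of this class computed alike it is the allowance that counts: 0.5 kcal/mol around the barrier at B3LYP/def2-SVP with the median added, as in eight of ten or more of these steps. On this step itself 20.2 kcal/mol with the median added gives 19.7 kcal/mol, 0.4 kcal/mol from the 19.3 kcal/mol at B3LYP-D3(BJ)/def2-SVP: within that allowance.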